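In the reaction as drawn, `C1CC1[C:9]#[N+:6][O-:4].C/[CH:8]=[CH:2]/C=O>>C[C@H:8]1[C:9](C2CC2)=[N:6][O:4][C@@H:2]1C=O`, a cyclopropyl group sits on C9 of one molecule, and on the other a methyl group sits on C8 and an aldehyde group on C2. The step drawn here, read from left to right, is a 1,3-dipolar cycloaddition of a nitrile oxide to an alkene.

The nitrile oxide `[O-:4][N+:6]#[C:9]C1CC1` offers a chain of three reacting atoms. C9 is joined to N6 by a triple bond, and N6 is joined to O4 by a single bond. N6 carries a formal positive charge and O4 a formal negative charge. Beyond N6, the one other group on C9 is the cyclopropyl group, attached through a carbon of its three-membered ring; none of the bonds of that ring changes.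

The alkene `C/[CH:8]=[CH:2]/C=O` is an unsaturated aldehyde with a chain of four carbons. Its double bond C8-C2 is drawn trans, with the methyl group at one end and the aldehyde group at the other, and C8 and C2 each carry one hydrogen. The aldehyde carbon is bonded directly to C2, and its carbon-oxygen double bond takes no part in the change.

Two bonds form. C9-C8 joins the carbon end of the chain to the alkene carbon that bears the methyl group, and O4-C2 joins the oxygen end to the alkene carbon that bears the aldehyde group. C8-C2 drops to a single bond. C9-N6, triple in the reactant, is drawn double in the product. O4-N6 is drawn single on both sides.

The product `C[C@H:8]1[C:9](C2CC2)=[N:6][O:4][C@@H:2]1C=O` holds a new five-membered ring of C9, N6, O4, C2 and C8 and has no formal charges, and C8 and C2 are now drawn as stereocentres.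

B3LYP-D3(BJ)/def2-SVP, gas phase, for energies, geometries and harmonic frequencies alike; in this class two molecules meet at the saddle point, and both barriers count from the separated molecules. Zero-point energy is what a molecule's vibrations keep at absolute zero; a barrier takes in its change from starting point to saddle point. 6.3 kcal/mol in electronic energy, 7.6 kcal/mol with zero-point energy: a correction of +1.3 kcal/mol. In the 1,460 reactions counted for this class the median correction is +0.8 kcal/mol, four in five from +0.2 kcal/mol to +1.2 kcal/mol. A margin of 0.6 kcal/mol around the electronic barrier plus 0.8 kcal/mol took in at least four in five of these reactions: keep it for a further reaction. 6.3 kcal/mol plus 0.8 kcal/mol makes 7.1 kcal/mol; computed: 7.6 kcal/mol; the gap, 0.5 kcal/mol, lies inside the margin.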